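The 4-methoxyphenyl member: `COc1ccc([C@H:2]([CH2:3][CH:7]=[CH2:5])[CH:9]=[CH2:1])cc1>>COc1ccc(/[CH:2]=[CH:9]/[CH2:1][CH2:5][CH:7]=[CH2:3])cc1`

The phenoxy member: `c1ccc(O[C@H:2]([CH2:3][CH:7]=[CH2:5])[CH:9]=[CH2:1])cc1>>c1ccc(O/[CH:2]=[CH:9]/[CH2:1][CH2:5][CH:7]=[CH2:3])cc1`

One class holds both reactions shown: taken from left to right as drawn, either one is a Cope rearrangement.

The 4-methoxyphenyl member and the phenoxy member share the same six reacting carbons, C1, C9, C2, C3, C7 and C5, and the same bond changes. Each has one molecule on the left-hand side and one molecule on the right-hand side, with those six carbons in an open chain on both sides. On the left-hand side the six carbons run C1, C9, C2, C3, C7, C5, with a double bond at each end of that run, and C2 is a stereocentre as drawn. On the right-hand side they run C2, C9, C1, C5, C7, C3, again with a double bond at each end, the one at C2 drawn trans.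

C1-C5 is the new bond, and C2-C3 is lost. C9-C1 drops to a single bond, and C5-C7 drops to a single bond. C7-C3 rises to a double bond, and C2-C9 rises to a double bond.

The one group changed is the group on C2: a 4-methoxyphenyl ring, joined through a ring carbon, in the 4-methoxyphenyl member, and a phenoxy group, joined through its oxygen, in the phenoxy member. On both sides that group sits directly on C2, one of the atoms whose bonds change.

Only the medium changes; the reaction energies stay electronic and at B3LYP-D3(BJ)/def2-SVP; reaction energies are ranked with their signs, the more negative being the lower, and not ranked at 1.0 kcal/mol or less apart; structures are not part of the comparison: reactants and products are the gas-phase ones in both media; right-hand side less left-hand side, taken between the reactant and the product, each at its lowest located minimum: that is either member's reaction energy.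

The 4-methoxyphenyl member has a reaction energy of -6.0 kcal/mol in the gas phase, the phenoxy member one of -2.4 kcal/mol, so that the 4-methoxyphenyl member lies 3.6 kcal/mol lower.

In a conductor-like polarizable continuum model of toluene the 4-methoxyphenyl member shows a reaction energy of -6.0 kcal/mol, the phenoxy member one of -2.2 kcal/mol, so that the 4-methoxyphenyl member lies 3.8 kcal/mol lower.

The difference, the phenoxy member's reaction energy less the 4-methoxyphenyl member's, is itself a reaction energy: that of a formal exchange, the phenoxy member's reaction run forwards and the 4-methoxyphenyl member's run backwards.

The step from the gas phase to the conductor-like model of toluene changes the reaction energy of the 4-methoxyphenyl member by 0.0 kcal/mol and that of the phenoxy member by +0.2 kcal/mol; the difference reads +3.6 kcal/mol in the gas phase and +3.8 kcal/mol in the conductor-like model of toluene and so changes by 0.2 kcal/mol.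

For this class the count runs over 234 pairs, which draw on 188 reactions: one reaction energy shifts by 0.1 kcal/mol and a pair's difference by 0.1 kcal/mol (median sizes); in eight pairs out of ten the difference changes by 0.4 kcal/mol at most; a lower member is named in the gas phase in 166 pairs; in the conductor-like model of toluene that member stays lower in 162, gives way in none, and the call is too close in 4; this pair was itself counted for the class.

If a pair is a new one of this class, the difference in the conductor-like model of toluene can be put equal to the one in the gas phase, a rule that is off by 0.4 kcal/mol or less eight times out of ten; the lower member stays the lower in 162 of 166 pairs that can be ranked; single reaction energies are shifted no more than differences in this class: 0.1 kcal/mol against 0.1 kcal/mol in the median; the accuracy of the continuum model is not what these counts test.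

The rule, applied to this pair, misses by 0.2 kcal/mol, within the 0.4 kcal/mol allowed; the 4-methoxyphenyl member stays the lower member, in the gas phase and in the conductor-like model of toluene.

How often such an estimate holds was counted on some computed cases of the class; for further cases it may hold less often.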